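On the diene side of `C[C:1](=[CH2:9])[C:2](F)=[CH2:5].CC(C)OC[CH:3]=[O:7]>>CC(C)OC[C@@H:3]1[CH2:9][C:1](C)=[C:2](F)[CH2:5][O:7]1`, C1 carries a methyl group and C2 a fluorine, and next to them sit the two methylene ends, C9 and C5. On the aldehyde, C3 carries a hydrogen and a methylene group whose oxygen bears an isopropyl group, and O7 is the carbonyl oxygen. As drawn, from left to right, this step is a hetero-Diels-Alder reaction of a diene with a heterodienophile.

Reading the drawing as a synthetic chemist reads any ring closure, I look for what has to be made and unmade. C9-C3 forms. C5-O7 forms. C1-C2 rises to a double bond. C9-C1 drops to a single bond, C2-C5 drops to a single bond, and C3-O7 drops to a single bond. The saddle point of this step is endo, and its reacting atoms form a ring of six atoms. That saddle point and the minima on both sides were optimised at B3LYP-D3(BJ)/def2-SVP, and every other level here is a single point on those geometries.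

A barrier on a planning sheet is always a barrier at some level. So how far does this one differ from level to level, and which way does each shift go? How high is the barrier at each level? And what is the reaction energy at each?

Here the level is B3LYP-D3(BJ)/def2-SVP in the gas phase, energies are told in electronic energy and a barrier is measured from the separated molecules, save where something else is named.

For the first single point, in electronic energy in the gas phase, the change from B3LYP-D3(BJ)/def2-SVP to M06-2X/6-311+G(d,p)//B3LYP-D3(BJ)/def2-SVP raises the barrier, counted from the separated molecules, by 5.0 kcal/mol. For the second, which has the functional of the first and another basis set, in electronic energy in the gas phase, the change from B3LYP-D3(BJ)/def2-SVP to M06-2X/def2-TZVP//B3LYP-D3(BJ)/def2-SVP raises the barrier, counted from the separated molecules, by 6.5 kcal/mol. For the third, which has the basis set of the first and another functional, in electronic energy in the gas phase, the change from B3LYP-D3(BJ)/def2-SVP to ωB97X-D/6-311+G(d,p)//B3LYP-D3(BJ)/def2-SVP raises the barrier, counted from the separated molecules, by 5.2 kcal/mol.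

Those are the shifts; the figure that goes into a notebook is the barrier itself. With the saddle point and the minima on both sides kept as optimised at B3LYP-D3(BJ)/def2-SVP, the barrier in electronic energy above the separated molecules in the gas phase comes to 17.4 kcal/mol at B3LYP-D3(BJ)/def2-SVP, 22.4 kcal/mol at M06-2X/6-311+G(d,p), 23.9 kcal/mol at M06-2X/def2-TZVP and 22.6 kcal/mol at ωB97X-D/6-311+G(d,p).

Now the balance between the two sides of the drawn reaction. At the level of the geometries, the calculation arrives at a -30.0 kcal/mol reaction energy between the separate, relaxed molecules of the two sides, in electronic energy at B3LYP-D3(BJ)/def2-SVP in the gas phase. The first single point has a -29.3 kcal/mol reaction energy between the separate, relaxed molecules of the two sides, in electronic energy at M06-2X/6-311+G(d,p)//B3LYP-D3(BJ)/def2-SVP in the gas phase. The second has a -28.5 kcal/mol reaction energy between the separate, relaxed molecules of the two sides, in electronic energy at M06-2X/def2-TZVP//B3LYP-D3(BJ)/def2-SVP in the gas phase. The third has a -28.1 kcal/mol reaction energy between the separate, relaxed molecules of the two sides, in electronic energy at ωB97X-D/6-311+G(d,p)//B3LYP-D3(BJ)/def2-SVP in the gas phase.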